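`CC(C)(C)[S@@:1](=[O:4])[S:3][CH2:2]c1ccccc1F`

The ring of five atoms in which the bonds change is S1, S3, C2, H2 and O4, and the reaction as drawn is `CC(C)(C)[S@@:1](=[O:4])[S:3][CH2:2]c1ccccc1F>>CC(C)(C)[S:1][OH:4].Fc1ccccc1[CH:2]=[S:3]`. As drawn, from left to right, this step is a syn elimination of a thiosulfinate over five centres, giving a thiocarbonyl compound and a sulfenic acid.

The left side is a single molecule, the thiosulfinate `CC(C)(C)[S@@:1](=[O:4])[S:3][CH2:2]c1ccccc1F`. Its S1 is a stereocentre, drawn with one fixed configuration, and it carries a tert-butyl group. In this molecule O4 is a terminal atom, double-bonded to S1, while S3 forms the bridge between S1 and the benzylic carbon C2. On C2 sits a phenyl ring with a fluorine atom on the ortho position, and H2 is one of the two hydrogens of this methylene carbon.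

The right side holds two molecules: the sulfenic acid `CC(C)(C)[S:1][OH:4]` and the thiocarbonyl compound `Fc1ccccc1[CH:2]=[S:3]`. One bond is new on the product side, H2-O4, and it makes O4 the bridge between S1 and H2. Two bonds are gone, H2-C2 and S3-S1. S3 is now a terminal atom, bonded to C2 alone, and C2-S3 rises to a double bond. S1-O4 drops to a single bond. In the sulfenic acid as drawn, S1 is no stereocentre, and the fluorine atom stands on the ring of the thiocarbonyl compound, three bonds from C2. No atom on either side carries a formal charge.

Each reaction energy is the difference between the separate, relaxed molecules of the two sides: what the product side has, less what the reactant side has; the class is one in which one molecule becomes two; energies, geometries and harmonic frequencies alike come from B3LYP-D3(BJ)/def2-SVP, gas phase. The correction of this step is -1.7 kcal/mol: its reaction energy is 14.7 kcal/mol in electronic energy and 13.0 kcal/mol with zero-point energy. Zero-point energy is what vibrations hold even at absolute zero, and the correction is its change from the reactant side to the product side; two molecules made from one have fewer vibrations together than the one had. For the 8,900 computed steps of whatever class in which one molecule becomes two, the largest with 27 non-hydrogen atoms, -3.7 kcal/mol is the median correction, and from -5.0 kcal/mol to -2.4 kcal/mol lie four in five; a step of an unknown class can go by the rule by the count of molecules: take 3.7 kcal/mol off its electronic reaction energy, with a margin of 1.3 kcal/mol. Among 96 counted steps of this class the median correction is -2.4 kcal/mol; -2.8 kcal/mol to -1.8 kcal/mol holds four in five; this step's own correction lies over that range. On a further step of the class the estimate of the reaction energy with zero-point energy is its electronic reaction energy less 2.4 kcal/mol, with a margin of 0.6 kcal/mol, and at least four in five of the counted corrections lie that near the median; what the margin covers is the correction's spread, not the error of a reaction energy. For this step the count of molecules alone leads to 11.0 kcal/mol, the calculation to 13.0 kcal/mol: a gap of 2.0 kcal/mol, outside the count's margin of 1.3 kcal/mol. The class's rule yields 14.7 kcal/mol less 2.4 kcal/mol, that is 12.3 kcal/mol, and leaves 0.7 kcal/mol to the computed 13.0 kcal/mol: outside the class's margin of 0.6 kcal/mol; the nearer estimate is the class's.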